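The forecaster reasoned that a singlet carbene with two fluorines on its carbon should be a sluggish electrophile. It thought that the lone pairs of those fluorines would feed the empty orbital of the carbene, and that such an addition should have to cross a barrier.

What do the structures themselves say? The step drawn here, read from left to right, is an addition of a singlet carbene to an alkyne (a cyclopropene forms). Partner A is `F[C:4][F:1]`, which bears F1 and C4, and partner B is `[CH:8]#[C:5]COC(F)(F)F`, which bears C5 and C8. The drawn product holds a three-membered ring with two fluorines on one corner. Two bonds must form, C4-C8 and C4-C5. C8 is the terminal carbon and carries a hydrogen, while C5 carries the methylene group. That methylene group is joined to an oxygen, and the oxygen bears the trifluoromethyl group.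

How willing would partner B be? The forecaster judged that it should be less willing than an alkene. It reasoned that C5 and C8 would have to bend away from linear, and that the triple bond should be less nucleophilic than a typical double bond. It also reasoned that the trifluoromethyl group should pull electron density from the triple bond through the oxygen and the methylene, and that this should raise the barrier somewhat.

Where would the forming bonds stand at the top of the climb? The forecaster pictured a nonlinear approach, with the empty orbital of partner A engaging the pi system and leaning toward one carbon. It expected C8 to be the more open and accessible end, so the distance to C8 should be the shorter of the two. The forecaster argued that a strongly exothermic step should pass through an early transition state, with both forming bonds still long. It concluded with a figure for the barrier, an early transition state and forming bonds of unequal length.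

How high is the barrier, then? Unless something else is named, an energy here is an electronic energy at ωB97M-V/def2-TZVP on geometries from B3LYP-D3(BJ)/def2-SVP in the gas phase, and a barrier is counted from the separated molecules. The calculation gives a barrier of 11.1 kcal/mol in electronic energy above the separated molecules at ωB97M-V/def2-TZVP//B3LYP-D3(BJ)/def2-SVP in the gas phase. The blind forecast of 14.0 kcal/mol for the barrier in electronic energy above the separated molecules at ωB97M-V/def2-TZVP//B3LYP-D3(BJ)/def2-SVP in the gas phase lies 2.9 kcal/mol over the calculated value.

What separates the two ends of the step? Between them stands a reaction energy in electronic energy between the separate, relaxed molecules of the two sides at ωB97M-V/def2-TZVP//B3LYP-D3(BJ)/def2-SVP in the gas phase that comes to -51.0 kcal/mol.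

Which frontier orbitals of the two partners lie closest, and does charge pass between them? The gap from the HOMO of partner B to the LUMO of partner A at B3LYP-D3(BJ)/def2-SVP, 5.6 eV, is smaller than the gap from the HOMO of partner A to the LUMO of partner B at B3LYP-D3(BJ)/def2-SVP, 8.3 eV. Bond orders are Wiberg bond orders in the IAO basis and charges are IAO charges, at B3LYP-D3(BJ)/def2-SVP. Partner A has taken up 0.09 e of charge at the transition state.

What does the geometry at the saddle point look like? The optimised structure has a C4-C8 distance of 1.98 Å at the transition state. The forecast of 2.25 Å for C4-C8 is 0.27 Å longer than the calculated value. The other forming bond shows a C4-C5 distance of 2.56 Å. The forecast of 2.45 Å for C4-C5 is 0.11 Å shorter than the calculated value and counts as a hit. In the finished ring the calculation has a C4-C8 distance of 1.45 Å at the product end of the path and a C4-C5 distance of 1.45 Å.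

Does any resting point interrupt the path from the partners to the ring? The path runs in two stages through a single transition state, with no minimum between them.

How far have the bonds come at the saddle point? The forming bonds appear as C4-C8 with a bond order of 0.41 at the transition state and C4-C5 with a bond order of 0.31. The bonds present from the start appear as C8-C5 with a bond order of 2.47 and F1-C4 with a bond order of 1.08. C4-C8 has made 40% of its change in bond order, and C4-C5 has made 30% of its change in bond order. On average the two forming bonds stand at 35% of their change in bond order, with a synchronicity of 0.86 at the transition state. The blind forecast that the transition state would be early holds: this is an early transition state.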